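How high is the barrier of this step, and which of the several numbers on offer counts as "the barrier"?

Let us begin with the drawing, before any number: `COC(OC)/[CH:5]=[CH:4]/[C:1](C)(C)[O:6][C:2]#[N:9]>>COC(OC)[C@H:5]([CH:4]=[C:1](C)C)[N:9]=[C:2]=[O:6]`. C1 carries two methyl groups and O6, and O6 holds the cyano group, C2 and N9. C4 and C5 share the double bond, and C5 is joined to the carbon with two methoxy groups. As drawn, from left to right, this step is a [3,3]-sigmatropic rearrangement of an allylic cyanate or thiocyanate to an isocyanate or isothiocyanate. Reading the two sides, the new bond N9-C5 forms and O6-C1 breaks. C4-C5 drops to a single bond, C2-N9 drops from a triple to a double bond, and C1-C4 and C2-O6 each rise to a double bond. At the transition state the reacting atoms form a ring of six atoms.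

What might one guess from the structures alone? The forecaster reasoned that a carbon-oxygen bond on a tertiary centre would be weak. It reasoned that the two methyl groups would stabilise positive character developing at C1. The forecaster concluded that the step should be easy. It expected the isocyanate to be much more stable than the cyanate, and it thought the new trisubstituted alkene would add driving force. The reaction should then run strongly downhill.

Now for numbers, and first the terms: unless something else is named, an energy here is an electronic energy at ωB97M-V/def2-TZVP on geometries from B3LYP-D3(BJ)/def2-SVP in the gas phase and a barrier is counted from the reactant at its lowest located minimum. For this saddle point the calculation gives a 16.8 kcal/mol barrier at ωB97M-V/def2-TZVP//B3LYP-D3(BJ)/def2-SVP in the gas phase, in electronic energy, above the reactant at its lowest located minimum. On the height of the climb, the blind forecast of 21.0 kcal/mol for the barrier in electronic energy above the reactant at its lowest located minimum at ωB97M-V/def2-TZVP//B3LYP-D3(BJ)/def2-SVP in the gas phase proved 4.2 kcal/mol too high.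

Keep the saddle point and change the kind of energy. Zero-point energy comes first, with a 15.6 kcal/mol barrier at ωB97M-V/def2-TZVP//B3LYP-D3(BJ)/def2-SVP in the gas phase, in electronic energy with zero-point energy, above the reactant at its lowest located minimum. Then comes a 15.6 kcal/mol barrier at ωB97M-V/def2-TZVP//B3LYP-D3(BJ)/def2-SVP in the gas phase, in enthalpy, above the reactant at its lowest located minimum. Free energy is next, and one standard state gives a 15.7 kcal/mol barrier at ωB97M-V/def2-TZVP//B3LYP-D3(BJ)/def2-SVP in the gas phase, in free energy (harmonic, 1 atm), above the reactant at its lowest located minimum. The other standard state gives a 15.7 kcal/mol barrier at ωB97M-V/def2-TZVP//B3LYP-D3(BJ)/def2-SVP in the gas phase, in free energy (harmonic, 1 M), above the reactant at its lowest located minimum.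

The treatment of low modes after Grimme gives each vibration an entropy between that of a harmonic oscillator and that of a free rotor, closer to the rotor the softer the vibration, and zero-point energy and enthalpy stay harmonic. With that treatment we have a 15.6 kcal/mol barrier at ωB97M-V/def2-TZVP//B3LYP-D3(BJ)/def2-SVP in the gas phase, in free energy (low modes after Grimme, 1 atm), above the reactant at its lowest located minimum. Its partner in the other standard state is a 15.6 kcal/mol barrier at ωB97M-V/def2-TZVP//B3LYP-D3(BJ)/def2-SVP in the gas phase, in free energy (low modes after Grimme, 1 M), above the reactant at its lowest located minimum.

Now return to electronic energy and move the zero. The minimum at the reactant end of the path is a starting point of its own, and the calculation has a 16.2 kcal/mol barrier at ωB97M-V/def2-TZVP//B3LYP-D3(BJ)/def2-SVP in the gas phase, in electronic energy, above the minimum at the reactant end of the path.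

The last question is where the step leads. It leads to a -23.6 kcal/mol reaction energy at ωB97M-V/def2-TZVP//B3LYP-D3(BJ)/def2-SVP in the gas phase, in electronic energy, between the minima at the two ends of the path. Next comes a -28.5 kcal/mol reaction energy at B3LYP-D3(BJ)/def2-SVP in the gas phase, in electronic energy, between the minima at the two ends of the path. We also have a -24.0 kcal/mol reaction energy at ωB97M-V/def2-TZVP//B3LYP-D3(BJ)/def2-SVP in the gas phase, in electronic energy, between the reactant and the product, each at its lowest located minimum. The blind forecast of -26.0 kcal/mol for the reaction energy in electronic energy between the reactant and the product, each at its lowest located minimum at ωB97M-V/def2-TZVP//B3LYP-D3(BJ)/def2-SVP in the gas phase proved 2.0 kcal/mol too low, which counts as a hit.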